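What happens to this cycloaddition when the dimethoxymethyl group on the alkyne is swapped for a tert-butyl group?

Let us begin with what the drawing tells us. Both members start from the same molecule, `CC(C)=[S+][O-]`, and it meets a terminal alkyne: `C#CCC(OC)OC` in the dimethoxymethyl member and `C#CCC(C)(C)C` in the tert-butyl member. With labels, the first case is `C[C:2](C)=[S+:9][O-:4].COC(C[C:3]#[CH:8])OC>>COC(C[C:3]1=[CH:8][C:2](C)(C)[S:9][O:4]1)OC`. C2 joins the terminal carbon C8, O4 joins the internal carbon C3, and a ring of five atoms closes through S9. C3 carries a methylene group, and the varied group hangs on that methylene. The group stands one carbon removed from a reacting atom.

What would one expect from these structures? The forecaster reasoned that the sulfine would act as an electron-rich dipole toward the alkyne. It reasoned that the two oxygens of the dimethoxymethyl group would pull electron density through the bonds and make the alkyne a better acceptor. The forecaster expected the tert-butyl group to release electron density and push the wrong way. It thought the three methyls of the tert-butyl group would obstruct the approach of O4 to C3 more than the slimmer methoxy arms. The forecaster concluded that both effects should give the dimethoxymethyl member the lower barrier, and that the methylene should damp them.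

To set the scale, energies are given in electronic energy at ωB97M-V/def2-TZVP//B3LYP-D3(BJ)/def2-SVP in the gas phase, unless something else is named, and a barrier is counted from the separated molecules. On the ordering of the two barriers, the blind forecast that the dimethoxymethyl member would have the lower barrier holds: the barrier in electronic energy above the separated molecules at ωB97M-V/def2-TZVP//B3LYP-D3(BJ)/def2-SVP in the gas phase for the tert-butyl member, 23.2 kcal/mol, is higher than that for the dimethoxymethyl member, 21.4 kcal/mol. The blind forecast of 1.2 kcal/mol for the gap by which the dimethoxymethyl member would lie below the other, both barriers taken in electronic energy above the separated molecules at ωB97M-V/def2-TZVP//B3LYP-D3(BJ)/def2-SVP in the gas phase, came out 0.6 kcal/mol too small, which counts as a hit. Read from one member to the other, the barrier in electronic energy above the separated molecules at ωB97M-V/def2-TZVP//B3LYP-D3(BJ)/def2-SVP in the gas phase of the tert-butyl member lies 1.8 kcal/mol above that of the dimethoxymethyl member.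

Now look at the transition states. C3 carries the methylene. The bond to ask about next is O4-C3, with C2-C8 at the other end of the alkyne. For how far these bonds have come, note that the bond orders are of Wiberg's kind, in the IAO basis, at B3LYP-D3(BJ)/def2-SVP. C2-C8 is further along than O4-C3 at the transition state of the dimethoxymethyl member. Across the pair, the two members are about the same in the mean share of their change in bond order that the two forming bonds have made, the share of its change in bond order that C2-C8 has made, the share of its change in bond order that O4-C3 has made and the synchronicity, all at the transition state. As for the place on the path, the transition state is early in both members.

The step ends at the closed ring, and the reaction energy in electronic energy between the separate, relaxed molecules of the two sides at ωB97M-V/def2-TZVP//B3LYP-D3(BJ)/def2-SVP in the gas phase for the tert-butyl member, -48.5 kcal/mol, is higher than that for the dimethoxymethyl member, -49.9 kcal/mol. Last comes the level used for the geometries, where the barrier in electronic energy above the separated molecules at B3LYP-D3(BJ)/def2-SVP in the gas phase for the tert-butyl member, 13.7 kcal/mol, is higher than that for the dimethoxymethyl member, 10.9 kcal/mol.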